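In `COC(=O)[C:4](C#N)=[N+:6]=[N-:2]` the carbon C4 carries a methyl ester group and a cyano group, and it is bound to N6, which in turn is bound to the terminal nitrogen N2. As drawn, N6 has a positive formal charge and N2 a negative one. In `CC(=O)[C:5]#[CH:8]` the alkyne carbon C5 carries an acetyl group, while C8 carries only a hydrogen.

Which bonds must change to reach `COC(=O)[C@@:4]1(C#N)[N:6]=[N:2][CH:8]=[C:5]1C(C)=O`? C4-C5 forms and N2-C8 forms. The drawn triple bond between C5 and C8 is a double bond in the product, and the drawn double bond between C4 and N6 is a single bond there. The product ring holds C4, N6, N2, C8 and C5, and C4 keeps both of its groups.

What shape does the saddle point have? The reacting atoms form a ring of five atoms there.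

How high is the barrier, and from where is it counted? One convention has to be fixed before any value is quoted: energies are given in electronic energy at ωB97M-V/def2-TZVP//B3LYP-D3(BJ)/def2-SVP in the gas phase, unless something else is named, and a barrier is counted from the separated molecules.

With that convention in place, the calculation gives a 17.6 kcal/mol barrier in electronic energy above the separated molecules at ωB97M-V/def2-TZVP//B3LYP-D3(BJ)/def2-SVP in the gas phase.

What changes if the count starts from the complex that the two molecules form on meeting? The same saddle point then stands as a 24.5 kcal/mol barrier in electronic energy above the complex of the two partners at ωB97M-V/def2-TZVP//B3LYP-D3(BJ)/def2-SVP in the gas phase.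

How far apart do the two zeros lie at the level of the geometry itself? There, counted from the complex of the two partners the barrier in electronic energy at B3LYP-D3(BJ)/def2-SVP in the gas phase is 9.4 kcal/mol higher than counted from the separated molecules. One caution: in a basis of this size each partner borrows the other's basis functions once the two are close, which lowers the complex and the transition state by a few kcal/mol against the separated molecules (basis-set superposition).

What do other levels make of the same geometries? Set side by side, the barrier in electronic energy above the separated molecules in the gas phase, always with the saddle point and the minima on both sides as optimised at B3LYP-D3(BJ)/def2-SVP, comes to 11.2 kcal/mol at B3LYP-D3(BJ)/def2-SVP, 19.2 kcal/mol at B3LYP/6-31G(d), 15.6 kcal/mol at B3LYP-D3(BJ)/def2-TZVP, 19.7 kcal/mol at M06-2X/def2-TZVP and 17.6 kcal/mol at ωB97M-V/def2-TZVP.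

How does each step away from the geometry's own level read as a shift? Keeping the functional and changing the basis set, going from B3LYP-D3(BJ)/def2-SVP to B3LYP-D3(BJ)/def2-TZVP//B3LYP-D3(BJ)/def2-SVP, in electronic energy in the gas phase, raises the barrier, counted from the separated molecules, by 4.4 kcal/mol.

For the second of these changes, going from B3LYP-D3(BJ)/def2-SVP to B3LYP/6-31G(d)//B3LYP-D3(BJ)/def2-SVP, in electronic energy in the gas phase, raises the barrier, counted from the separated molecules, by 8.0 kcal/mol.

For the third, going from B3LYP-D3(BJ)/def2-SVP to M06-2X/def2-TZVP//B3LYP-D3(BJ)/def2-SVP, in electronic energy in the gas phase, raises the barrier, counted from the separated molecules, by 8.5 kcal/mol.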